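The bonds to make and break can be read off `C[N-:2][N+:6]#[C:7]C(F)(F)F.CN(C)C(=O)[C:8]#[N:4]>>CN(C)C(=O)[c:8]1[n:2](C)[n:6][c:7](C(F)(F)F)[n:4]1`: two have to be made, and none has to be broken outright. One molecule is a nitrile imine, built on the three-atom chain N2, N6, C7. N2 carries the negative formal charge and a methyl group. N6, in the middle of the chain, carries the positive formal charge and is triple-bonded to C7. C7 carries a trifluoromethyl group. The other molecule is a carbamoyl cyanide. Its cyano group, C8 triple-bonded to N4, stands directly on the carbonyl carbon of a dimethylamide group, and that carbonyl carbon is the one group on C8. The ends of the chain meet the two atoms of the cyano group: C7-N4 forms between the carbon end and the cyano nitrogen, and N2-C8 forms between the nitrogen end and the cyano carbon. The product has a new five-membered ring of N2, N6, C7, N4 and C8, with three nitrogens and two carbons in it. C7-N6 and N4-C8, each triple as drawn in the reactants, are ring bonds there, and N2 and N6 carry no formal charge. The numbers of 55 reactions of our own computing, each, as drawn, a 1,3-dipolar cycloaddition of a nitrile imine to a nitrile, stand together on a card (a summary in numbers, counted over reactions of one class) of this reaction's class; without exception they pair a nitrile imine with a nitrile whose cyano group stands on a saturated carbon or an aromatic ring, a cyanoformate ester, a carbamoyl cyanide, a sulfonyl cyanide, or an N,N-disubstituted cyanamide. Energies are electronic energies at ωB97M-V/def2-TZVP//B3LYP-D3(BJ)/def2-SVP in the gas phase; a barrier counts from the separated molecules. The card's barriers have a median of 5.7 kcal/mol; eight of ten lie between 2.1 kcal/mol and 8.5 kcal/mol. Estimating each member by the median of all the others gives a mean absolute error of 2.3 kcal/mol, and 47% of the members come out within two kcal/mol. Estimated from the other members alone, this reaction's barrier is 5.6 kcal/mol. The barrier that the calculation finds for this reaction is 6.5 kcal/mol. Of the card's barriers eight in ten fill a range, and this one lies inside it. Estimate and calculation lie 0.9 kcal/mol apart, the estimate too low; on the mean the card errs by 2.3 kcal/mol, so this miss is the smaller. At the saddle point, for C7-N4 eight of ten of the card's reactions have 1.96 Å to 2.38 Å, the card estimates 2.11 Å, and the calculation gives 2.05 Å; for N2-C8 eight of ten of the card's reactions have 2.14 Å to 2.70 Å, the card estimates 2.34 Å, and the calculation gives 2.40 Å. Which of the two forming bonds is the longer, the estimate has right: N2-C8.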